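`CS[C:6](=[S:3])[O:2][c:8]1cccc(C=O)c1`

Take the bonds that have to be made and broken at C8, S3 and O2, and read them from the reaction itself: `CS[C:6](=[S:3])[O:2][c:8]1cccc(C=O)c1>>CS[C:6]([S:3][c:8]1cccc(C=O)c1)=[O:2]`. The step drawn here, read from left to right, is a 1,3 shift of an aryl group from oxygen to sulfur in O-aryl thiono compounds.

What do you have on the left? The molecule is `CS[C:6](=[S:3])[O:2][c:8]1cccc(C=O)c1`, and you can read it outward from the ring. You have a benzene ring whose carbon C8 carries O2, and O2 is joined to C6. C6 is double-bonded to S3, and its third partner is the sulfur of a methylthio group. And on the right? The molecule is `CS[C:6](=[O:2])[S:3][c:8]1cccc(C=O)c1`: here C8 carries S3, S3 is joined to C6, and C6 is double-bonded to O2.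

Which bond is new on the product side? C8-S3 forms, joining the ring carbon to sulfur. Which bond is gone? C8-O2 breaks. What happens between C6 and its two neighbours? O2-C6 rises to a double bond, and C6-S3 drops to a single bond.

What sits at the reacting atoms? Both ring neighbours of C8 carry hydrogen, and a formyl group stands meta to C8. C6 carries no hydrogen.

All energies are electronic energies in the gas phase; the geometries come from B3LYP-D3(BJ)/def2-SVP and stay the same at both levels; a reaction energy is the difference between the reactant and the product, each at its lowest located minimum. At M06-2X/def2-TZVP this step's reaction energy is -13.7 kcal/mol; at ωB97M-V/def2-TZVP it is -15.0 kcal/mol; the shift is -1.3 kcal/mol. For this class (253 counted steps), the shift has its median at -1.2 kcal/mol; -1.5 kcal/mol to -1.1 kcal/mol holds eight of ten; among those counted, this step lies inside that span. With a further step of this class in hand, take 1.2 kcal/mol off its reaction energy at M06-2X/def2-TZVP to estimate the one at ωB97M-V/def2-TZVP, give or take 0.3 kcal/mol, as far as that span reaches from the median; what the margin covers is the shift's spread among the counted steps, not the error of either level. On this step: -13.7 kcal/mol less 1.2 kcal/mol gives -14.9 kcal/mol; the value computed at ωB97M-V/def2-TZVP is -15.0 kcal/mol, a gap of 0.1 kcal/mol, inside the margin; if the 1.2 kcal/mol is left out, the gap comes to 1.3 kcal/mol.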